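`CN[C@@H](C)C(=O)N[C@@H](C1CCCCC1)C(N1[C@H](c2sc3[c:3]([c:2]([cH:6]cc3)-[c:9]3[cH:7]ccc[c:4]3[F:5])[n:10]2)CCC1)=O`

A: The moving part is C2-C9, the bond that joins the six-membered ring of the benzothiazole to the fluorophenyl ring in this molecule: `CN[C@@H](C)C(=O)N[C@@H](C1CCCCC1)C(N1[C@H](c2sc3[c:3]([c:2]([cH:6]cc3)-[c:9]3[cH:7]ccc[c:4]3[F:5])[n:10]2)CCC1)=O`

B: The step is the passage of two linked aromatic rings through a common plane.

A: Which atoms flank that bond?

B: Next to the axis, C4 bears a fluorine, C7 bears a hydrogen, C3 belongs to a fused ring and C6 bears a hydrogen. The rest of the molecule hangs from the thiazole carbon: a pyrrolidine ring, then an amide, then a peptide chain with a cyclohexyl group.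

A: Where do the numbers come from?

B: The energies and geometries were computed with the neural network potential OrbMol v2.

A: And which atoms meet during the turn?

B: In the flat form C3 lines up with C7, and C6 with C4.

A: A second flat form, C3 beside C4, was left out.

B: A forecaster saw only the drawing and the motion and reasoned through this crossing. The forecaster took the edge where H7 pointed towards N10 as friendly, a weakly attractive contact with no hydrogen meeting hydrogen, and noted that the fused five-membered ring pulled N10 back and opened that bay. The main cost was placed on the other edge, where F5 met H6 in a compressed contact, partly offset by a polar attraction between fluorine and hydrogen. The forecaster judged that overlap across the bond added some further stabilisation in the flat form, and pictured a barrier like that of a simple biaryl with one small ortho substituent, trimmed a little by the nitrogen side. The minimum was thought to be twisted like ordinary biaryls, with the fluorine opening the twist and the nitrogen side relaxing it. The distant peptide chain was given no role at all.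

A: How far does each ring turn against the other?

B: In the starting form the twist of one ring against the other is about 50°, at the top of the barrier 1°, in the final form about 50°.

A: How did the forecaster do on that angle?

B: On the twist at the start the forecaster offered 44°, which is about 6° too narrow.

A: What do the two edges look like at the crossing?

B: On the edge where C3 faces C7, the closest contact at the top of the barrier is N10···H7 at 2.06 Å. Where C6 passes C4, H6···F5 closes to 1.97 Å at the top of the barrier.

A: And the bond itself, with its neighbouring angle?

B: C2-C9 comes to 1.50 Å at the top of the barrier, against 1.48 Å in the starting form and 1.48 Å in the final form. The angle C2-C9-C4 is 122° in the starting form, 124° at the top of the barrier and 122° in the final form. The dihedral angle C3-C2-C9-C4 is -179° at the top of the barrier.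

A: What stands behind the energies?

B: The potential was fitted to ωB97M-V in def2-TZVPD.

A: Then how tall is the barrier?

B: Numbers mean gas-phase electronic energy, counted from the starting form.

A: The turn passes through a saddle point 5.7 kcal/mol above the start.

B: The path began from one starting conformer.

A: How do the two ends compare?

B: End minus start comes to 0.5 kcal/mol, and the two count as level.

A: And the forecaster's verdict on the barrier?

B: The guess for the barrier, 2.0 kcal/mol, turned out 3.7 kcal/mol too low.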